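Start with what stands on the reacting atoms, before any number comes in. In the azide, `N#CC[N:8]=[N+:2]=[N-:7]`, N8 carries a methylene group with a cyano group on it. N2, in the middle, has the formal positive charge. N7, the terminal nitrogen, has the formal negative charge and no substituent. Now look at the alkene, `C/[CH:9]=[CH:5]/C#N`. C9 and C5 share the double bond, C9 carries the methyl group and C5 carries the cyano group. What do you notice? Each molecule has two different ends.

That difference opens a fork. The azide brings N8 and N7 to the two alkene carbons, and a five-membered ring closes. Two pairings are open to it. In the first, the cyano-bearing carbon goes to the substituted nitrogen: N8-C5 forms and N7-C9 forms, as in `N#CC[N:8]=[N+:2]=[N-:7].C/[CH:9]=[CH:5]/C#N>>C[C@H:9]1[N:7]=[N:2][N:8](CC#N)[C@@H:5]1C#N`, and the product is `C[C@H:9]1[N:7]=[N:2][N:8](CC#N)[C@@H:5]1C#N`. In the second, the cyano-bearing carbon goes to the terminal nitrogen: N8-C9 forms and N7-C5 forms, as in `N#CC[N:8]=[N+:2]=[N-:7].C/[CH:9]=[CH:5]/C#N>>C[C@@H:9]1[N:8](CC#N)[N:2]=[N:7][C@H:5]1C#N`, and the product is `C[C@H:9]1[C@H:5](C#N)[N:7]=[N:2][N:8]1CC#N`. Both paths make two new bonds. In both drawn products, N8-N2 drops to a single bond and the carbon-carbon double bond of the alkene drops to a single bond. The two products differ only in which carbon sits on which nitrogen.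

So what do you want to know? How far have the new bonds come at each transition state? How high is each barrier? Which pairing does the calculation favour, if either? And what sets the two transition states apart?

You need a yardstick for the bonds, and here it is: by bond order is meant the Wiberg bond order in the IAO basis, at B3LYP-D3(BJ)/def2-SVP. Take the substituted-nitrogen pairing. At its transition state the reacting atoms form a ring of five atoms. What has happened to the two new bonds by then? In the calculation, N8-C5 has covered 33% of the way to its product bond order at the transition state of the cyano-bearing carbon at substituted nitrogen path, and N7-C9 has covered 43% of the way to its product bond order.

Now turn to the terminal-nitrogen pairing, where the reacting atoms again form a ring of five atoms at the transition state. The same question applies to its two new bonds. Here N8-C9 has covered 38% of the way to its product bond order at the transition state of the cyano-bearing carbon at terminal nitrogen path, and N7-C5 has covered 34% of the way to its product bond order.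

What about the energy needed to reach these two structures? Both paths leave the same two molecules, and you can set their barriers side by side. The level is ωB97M-V/def2-TZVP//B3LYP-D3(BJ)/def2-SVP in the gas phase and the energies are given in electronic energy, unless something else is named; a barrier is counted from the separated molecules. The calculation then places the two saddle points like this: from the cyano-bearing carbon at terminal nitrogen path to the cyano-bearing carbon at substituted nitrogen path the barrier in electronic energy above the separated molecules at ωB97M-V/def2-TZVP//B3LYP-D3(BJ)/def2-SVP in the gas phase goes up by 1.2 kcal/mol, from 19.1 kcal/mol to 20.3 kcal/mol. Which pairing comes out ahead, then? Of the two, the cyano-bearing carbon at terminal nitrogen path is favoured over the cyano-bearing carbon at substituted nitrogen path, of the paths computed.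

And the products? Their energies stand beside each other in one comparison: the reaction energy in electronic energy between the separate, relaxed molecules of the two sides at ωB97M-V/def2-TZVP//B3LYP-D3(BJ)/def2-SVP in the gas phase on the cyano-bearing carbon at terminal nitrogen path, -27.2 kcal/mol, is higher than that on the cyano-bearing carbon at substituted nitrogen path, -28.5 kcal/mol.

Now go back to the transition states, one question at a time. Where do they stand on the way from reactants to products? The transition state is early in both paths. How much bond change has taken place at each of them? Here the mean share of their change in bond order that the two forming bonds have made at the transition state of the cyano-bearing carbon at terminal nitrogen path, 36%, and that at the transition state of the cyano-bearing carbon at substituted nitrogen path, 38%, are about the same.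

Do the two new bonds keep pace with each other? The synchronicity at the transition state of the cyano-bearing carbon at substituted nitrogen path, 0.87, is smaller than that at the transition state of the cyano-bearing carbon at terminal nitrogen path, 0.94. Taken bond by bond, at the transition state of the cyano-bearing carbon at terminal nitrogen path, N8-C9 and N7-C5 are about equally far along.

One question remains: how do the barriers read with the method used for the geometries? The barrier in electronic energy above the separated molecules at B3LYP-D3(BJ)/def2-SVP in the gas phase on the cyano-bearing carbon at terminal nitrogen path, 13.0 kcal/mol, is lower than that on the cyano-bearing carbon at substituted nitrogen path, 14.1 kcal/mol.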